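`CC(C)(OC(F)(F)F)[C:9]#[CH:3].C[S:7][OH:8]`

Bonds to account for: C9-H8 and C3-S7 to make, O8-H8 to break, in `CC(C)(OC(F)(F)F)[C:9]#[CH:3].C[S:7][OH:8]>>CC(C)(OC(F)(F)F)/[CH:9]=[CH:3]/[S@:7](C)=[O:8]`. The step drawn here, read from left to right, is a syn addition of a sulfenic acid to an alkyne over five centres, giving the vinyl sulfoxide.

Partners, for my later self. `[CH:3]#[C:9]C(C)(C)OC(F)(F)F` is a terminal alkyne: C3 carries one hydrogen, and C9 carries a carbon that has two methyl groups and a trifluoromethoxy group on it. `C[S:7][OH:8]` is the sulfenic acid: S7 carries a methyl group and O8, and O8 carries H8. The atoms to watch are H8, O8, S7, C3 and C9. Within the acid, S7 and O8 are direct neighbours; within the alkyne, C3 and C9 are. Sulfur goes to the terminal carbon, and the acid's hydrogen goes to the internal one. In `C[S@:7](=[O:8])/[CH:3]=[CH:9]/C(C)(C)OC(F)(F)F`, C9-C3 is drawn as a double bond, where the alkyne has a triple bond, with S7 and the substituted carbon on opposite sides of it. The sulfur-oxygen bond is drawn double there, single in the acid. S7 is a stereocentre in the product, drawn as one configuration.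

Both barriers are electronic energies in the gas phase, counted from the separated molecules, on geometries from B3LYP-D3(BJ)/def2-SVP. 5.4 kcal/mol at B3LYP-D3(BJ)/def2-SVP, 7.3 kcal/mol at B3LYP-D3(BJ)/def2-TZVP: this step's barrier moves by +1.9 kcal/mol between the two. In its class the 338 steps computed alike have a median move of +1.7 kcal/mol; eight of ten of those steps lie between +1.2 kcal/mol and +2.8 kcal/mol: this step lies inside that span. Add the class's median to a barrier at B3LYP-D3(BJ)/def2-SVP: in eight of ten or more of these steps the sum lay within 1.1 kcal/mol of the barrier at B3LYP-D3(BJ)/def2-TZVP; on a next step of the class allow for as much. With nothing added this step's barriers at B3LYP-D3(BJ)/def2-SVP and at B3LYP-D3(BJ)/def2-TZVP lie 1.9 kcal/mol apart; once the median is added the distance is 0.2 kcal/mol (the sum: 7.1 kcal/mol): within the allowance. This step is one of the 338 steps counted.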